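Which bonds have to be made and broken in `CC(=O)[N-:3][N+:9](C)=[CH2:2].N#CC[CH:5]=[CH2:6]>>CC(=O)[N:3]1[N:9](C)[CH2:2][CH2:6][C@H:5]1CC#N`, and how far does the barrier of this step shift between two kinds of calculation?

Two bonds form, C2-C6 and N3-C5. What gives way lies in two double bonds: C2-N9 drops to a single bond, and C6-C5 drops to a single bond. As drawn, from left to right, this step is a 1,3-dipolar cycloaddition of an azomethine imine to an alkene.

Take the two molecules in turn. In the azomethine imine `[CH2:2]=[N+:9](C)[N-:3]C(C)=O`, N3 carries the formal negative charge and an acetyl group. Its neighbour N9 carries the formal positive charge and a methyl group, and C2 is the methylene end of the double bond to N9. The alkene `[CH2:6]=[CH:5]CC#N` has an unsubstituted methylene end, C6, while C5 holds one hydrogen and the cyanomethyl group. The new bonds close a five-membered ring through N3, N9, C2, C6 and C5 in `CC(=O)[N:3]1[C@H:5](CC#N)[CH2:6][CH2:2][N:9]1C`, and both formal charges are gone. C2 and C6 are now linked methylene groups, and C5, now bonded to N3, is a stereocentre.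

Gas phase, electronic energies, barriers from the separated molecules; the geometries come from B3LYP-D3(BJ)/def2-SVP. This step's numbers are for its endo transition state, which lies above the exo one. At M06-2X/def2-TZVP this step's barrier is 12.0 kcal/mol, at ωB97M-V/def2-TZVP 11.6 kcal/mol: a move by -0.4 kcal/mol. Over 97 steps of the class, computed alike, that change has a median of -0.2 kcal/mol; its middle eight tenths run from -0.7 kcal/mol to +0.1 kcal/mol: this step lies inside that span. The class's median move is small, -0.2 kcal/mol, so it is the allowance that counts; what carries over to a next step computed alike is the barrier at M06-2X/def2-TZVP plus the class's median, with an allowance of 0.5 kcal/mol, as an estimate of the barrier at ωB97M-V/def2-TZVP: it held in eight of ten or more of these steps. Taken as it is, this step's barrier at M06-2X/def2-TZVP misses the one at ωB97M-V/def2-TZVP by 0.4 kcal/mol; with the median added it reads 11.8 kcal/mol and misses by 0.2 kcal/mol: within the allowance. The 97 steps counted include this step.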